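Student: How high is the barrier when methanol adds through its carbon-hydrogen bond to this acyl cumulene, and what does the saddle point look like?

Let us begin with what a forecaster could see, and what not. It had the drawn structures, `O[CH3:4]` and `CC(=O)[N:5]=[C:7]=N` on one side and `[H]/N=[C:7](/[NH:5]C(C)=O)[CH2:4]O` on the other, and the list of bonds that change. It had no number of any calculation. From the drawings alone anyone can read the following. C4 carries the hydroxyl group and H4. N5 carries the acetyl group and is doubly bonded to C7. In the product, C4-C7 is a new bond, N5-H4 is a new bond, C4-H4 is lost, and N5-C7 drops to a single bond. The four reacting atoms make up a ring of four atoms at the transition state.

The forecaster reasoned that a four-membered arrangement would line up the orbitals poorly, so it expected a costly climb. It thought the oxygen on C4 would help the breaking bond and would make C4 readier to bind C7. It argued that the acetyl group would make C7 a better target, but that the same group would leave N5 a weaker acceptor for H4. The forecaster judged that these effects would partly cancel, and on that reasoning it guessed its barrier. It expected energy to be released overall. The forecaster thought the tight ring would nevertheless demand much reorganisation of bonds, so it guessed a central transition state. It pictured C4-H4 as clearly stretched there and expected C4-C7 to be long.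

The energies are electronic energies at B3LYP-D3/TZVP in the gas phase, each side as the set optimised it, each molecule on its own: the energies and the saddle point come from the RGD1 data set, which assigned the saddle point to this reaction with a trained classifier and reports no path followed from it at a DFT level. Ours are the bond orders (Wiberg, IAO basis) and the IAO charges, at B3LYP-D3(BJ)/def2-SVP on the set's geometries.

Take the geometry of the four-membered ring as the opening question. The optimised saddle point has C4-C7 measuring 2.02 Å at the transition state. For this carbon-carbon distance, the forecast of 2.20 Å for C4-C7 came out 0.18 Å too long. The bond that gives up the hydrogen comes next, with C4-H4 measuring 1.39 Å. The forecast of 1.35 Å for C4-H4 came out 0.04 Å too short, which counts as a hit. On the receiving side the structure shows N5-H4 measuring 1.33 Å.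

Now to the bond orders, which say how far each bond has changed in this one picture: C4-C7 has made 44% of its change in bond order, and N5-H4 has made 41% of its change in bond order. For the breaking bond, C4-H4 has made 66% of its change in bond order. Averaged over them, the three forming and breaking bonds have made 50% of their change in bond order on average. On the look of the saddle point, then: the blind forecast that the transition state would be central holds: the saddle point is central.

Finally the energies. The two sides differ by a reaction energy that comes to -27.6 kcal/mol. The way back meets a 100.9 kcal/mol reverse barrier above the product. In the forward direction the calculation finds a barrier of 73.3 kcal/mol above the separate reactants. Concerning that height, the blind forecast of 46.0 kcal/mol for the barrier came out 27.3 kcal/mol too low.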